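Bonds to make and break in `CC(=O)N(C)[C:9](=[CH2:3])[CH-:6][N+:7](C)=[CH2:4]>>CC(=O)N(C)[C:9]1=[CH:6][N:7](C)[CH2:4][CH2:3]1`: none breaks outright, and C4-C3 is the one bond that forms. Three further bonds change order along the chain. As drawn, from left to right, this step is a 1,5-electrocyclisation of a C-vinyl azomethine ylide.

Note to self, walk the reactant `[CH2:3]=[C:9]([CH-:6][N+:7](=[CH2:4])C)N(C)C(C)=O` atom by atom. It holds a chain of five atoms, C3, C9, C6, N7, C4, with a methylene carbon at each end. C3 is the terminal methylene drawn double to C9. C9 carries no hydrogen; its third substituent is an amide nitrogen, which bears a methyl group and an acetyl group. That nitrogen stands outside the chain, and none of its bonds changes. C6 sits in the middle of the chain, carries one hydrogen and the formal negative charge, and is drawn with single bonds to C9 and N7. N7 carries the formal positive charge and a methyl group, and is drawn double to C4, the other terminal methylene. C3 and C4 have nothing on them beyond their two hydrogens each, and these two ends are the atoms that have to meet.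

Now the changes, bond by bond. C4-C3 is the new bond. C6-C9 rises to a double bond. N7-C4 drops to a single bond. C9-C3 drops to a single bond. New in the product `CC(=O)N(C)[C:9]1=[CH:6][N:7](C)[CH2:4][CH2:3]1` is a neutral ring of five atoms, in which C3 and C4 are adjacent methylene groups, N7 is an uncharged nitrogen with three single bonds, and C9 keeps the amide nitrogen as the ring's substituent.

Geometries from B3LYP-D3(BJ)/def2-SVP; on them electronic energies in the gas phase, barriers from the reactant at its lowest located minimum. The barrier of this step: 10.1 kcal/mol at M06-2X/def2-TZVP; 8.8 kcal/mol at ωB97M-V/def2-TZVP; the move, -1.3 kcal/mol. Among the 93 steps of its class computed alike the median move is -1.6 kcal/mol; between -2.4 kcal/mol and -1.4 kcal/mol lie eight of ten: this step lies over the upper end of that span. A next step of this class computed alike: its barrier at M06-2X/def2-TZVP plus the class's median, give or take 0.8 kcal/mol, is what to expect at ωB97M-V/def2-TZVP: it held in eight of ten or more of these steps. For this step too the sum came within the allowance: 8.5 kcal/mol, 0.3 kcal/mol from its barrier at ωB97M-V/def2-TZVP; the allowance is the longer of the span's two sides, so a step beyond the span's nearer end can still lie within the allowance; taken as it is, the barrier at M06-2X/def2-TZVP misses that at ωB97M-V/def2-TZVP by 1.3 kcal/mol; this step is one of the 93 steps counted.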